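`C[C:4](=[O:7])/[C:6](C)=[C:2](\C)O`

The ring of atoms in which the bonds change has four members at the saddle point, C2, C4, O7 and C6, in the step `C[C:4](=[O:7])/[C:6](C)=[C:2](\C)O>>C[C:4]12[O:7][C:6]1(C)[C:2]2(C)O`. A carbon-carbon bond forms, a carbon-oxygen bond forms, a carbon-carbon double bond becomes a single bond and a carbon-oxygen double bond becomes a single bond: this pattern the step shares with the other members of its class, steps that start from one molecule, all from a public data set, all recomputed at one level. Membership goes by the changing bonds and by which of them share an atom, not by what else the molecule bears; the largest member has 9 non-hydrogen atoms. The reactant `C[C:4](=[O:7])/[C:6](C)=[C:2](\C)O` is a single open-chain molecule, an enol that also carries a ketone group. Its chain runs through five carbon atoms, with C4, C6 and C2 as the three inner ones. C4 is the ketone carbon: it bears a methyl group and the doubly bonded O7, and it is singly bonded to C6. C6 bears a methyl group and is doubly bonded to C2, which bears a methyl group and a hydroxyl group. C2-C4 forms, joining the hydroxyl-bearing carbon to the ketone carbon, and C6-O7 forms, joining C6 to the ketone oxygen. C2-C6 drops to a single bond, and C4-O7 drops to a single bond. The product `C[C:2]1(O)[C:4]2(C)[O:7][C:6]12C` is bicyclic: one three-membered ring consists of three carbon atoms, the other of two carbon atoms and an oxygen atom, and the two share one carbon-carbon bond. O7 is now an ether oxygen bridging C4 and C6, and C2, with its hydroxyl and methyl groups, bridges the same two atoms. The two barriers are taken from the minimum at the reactant end of the path; one level serves throughout, B3LYP-D3(BJ)/def2-SVP in the gas phase, for geometries and harmonic frequencies too; in this class one molecule passes through the saddle point. A barrier with zero-point energy is the electronic barrier plus the change in the energy that vibrations retain at absolute zero. In electronic energy the barrier is 99.3 kcal/mol, with zero-point energy 96.2 kcal/mol: this step's correction comes to -3.1 kcal/mol. The class is counted over 107 steps: their median correction is -1.6 kcal/mol, and four in five of them fall between -2.5 kcal/mol and -1.0 kcal/mol; the step told here lies under that range. With only the electronic barrier of a further step in hand: take off 1.6 kcal/mol, keep 0.9 kcal/mol as margin; at least four of five counted steps lay inside. Here: 97.7 kcal/mol with the median correction, 96.2 kcal/mol by the calculation: 1.5 kcal/mol apart, outside the margin.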